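One bond has to be made and one broken in `C[S:5]CC1OCCO1.[CH3:4][Br:2]>>C[S@@+:5](CC1OCCO1)[CH3:4].[Br-:2]`: S5-C4 forms and C4-Br2 breaks. The step drawn here, read from left to right, is a bimolecular alkylation of a sulfide by an alkyl halide to a sulfonium salt.

The sulfide `C[S:5]CC1OCCO1` carries a methyl group and a methylene group on its sulfur, and the methylene group leads to a five-membered ring with two oxygen atoms. That ring stays as drawn on both sides of the arrow. The partner `[CH3:4][Br:2]` brings the carbon C4, bonded to three hydrogens and to Br2. In the product S5 bears three carbon substituents and a positive formal charge, and Br2 stands alone with a negative formal charge. Two neutral molecules become a pair of ions.

What the drawing leaves open is the energy. How high is the saddle point that connects the two sides? From which starting point is that height counted, and what becomes of the number when the starting point moves? What do other levels of theory give on the same geometries, and how does the barrier respond to the medium?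

A number needs its terms stated. What follows is electronic energy at ωB97M-V/def2-TZVP on geometries from B3LYP-D3(BJ)/ma-def2-SVP (with p functions on hydrogen) in a conductor-like polarizable continuum model of acetonitrile wherever nothing else is named, with each barrier counted from the separated molecules; the geometries were optimised in that medium too. On these terms the step has a 17.5 kcal/mol barrier in electronic energy above the separated molecules at ωB97M-V/def2-TZVP//B3LYP-D3(BJ)/ma-def2-SVP (with p functions on hydrogen) in a conductor-like polarizable continuum model of acetonitrile.

The separated molecules are one starting point. The two partners also meet in a complex, the minimum at the reactant end of the path, and this minimum is a starting point of its own. Taken from it, the same saddle point carries a 20.6 kcal/mol barrier in electronic energy above the complex of the two partners at ωB97M-V/def2-TZVP//B3LYP-D3(BJ)/ma-def2-SVP (with p functions on hydrogen) in a conductor-like polarizable continuum model of acetonitrile. How far apart do the two zeros lie? Counted from the complex of the two partners the barrier in electronic energy at B3LYP-D3(BJ)/ma-def2-SVP (with p functions on hydrogen) in a conductor-like polarizable continuum model of acetonitrile is 3.6 kcal/mol higher than counted from the separated molecules. The depth of the complex is no sharp number here: in a double-zeta basis close partners borrow each other's basis functions, and that lowers both the complex and the transition state by a few kcal/mol against the separated molecules.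

The next variation leaves the structures alone and turns to the method that evaluates their energies. The zero returns to the separated molecules. What does each level make of the same saddle point? With the saddle point and the minima on both sides kept as optimised at B3LYP-D3(BJ)/ma-def2-SVP (with p functions on hydrogen), the barrier in electronic energy above the separated molecules in a conductor-like polarizable continuum model of acetonitrile comes to 11.4 kcal/mol at B3LYP-D3(BJ)/ma-def2-SVP (with p functions on hydrogen), 11.4 kcal/mol at B3LYP-D3(BJ)/def2-TZVP, 16.9 kcal/mol at M06-2X/def2-TZVP and 17.5 kcal/mol at ωB97M-V/def2-TZVP.

Three media remain to be compared, each against the same reference. The comparison opens with one medium: going from the gas phase to a conductor-like polarizable continuum model of dichloromethane at B3LYP-D3(BJ)/ma-def2-SVP (with p functions on hydrogen), both on the geometries optimised in a conductor-like polarizable continuum model of acetonitrile, in electronic energy, lowers the barrier, counted from the separated molecules, by 7.5 kcal/mol. In the medium of the geometries themselves, going from the gas phase to a conductor-like polarizable continuum model of acetonitrile at B3LYP-D3(BJ)/ma-def2-SVP (with p functions on hydrogen), both on the geometries optimised in a conductor-like polarizable continuum model of acetonitrile, in electronic energy, lowers the barrier, counted from the separated molecules, by 8.5 kcal/mol. The third comparison completes the series: going from the gas phase to a conductor-like polarizable continuum model of water at B3LYP-D3(BJ)/ma-def2-SVP (with p functions on hydrogen), both on the geometries optimised in a conductor-like polarizable continuum model of acetonitrile, in electronic energy, lowers the barrier, counted from the separated molecules, by 8.6 kcal/mol.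

What remains is the end of the path, the sulfonium cation and the bromide ion. The path shows a reaction energy of -7.6 kcal/mol in electronic energy between the minima at the two ends of the path at B3LYP-D3(BJ)/ma-def2-SVP (with p functions on hydrogen) in a conductor-like polarizable continuum model of acetonitrile. The step closes with a reaction energy of -8.2 kcal/mol in electronic energy between the minima at the two ends of the path at ωB97M-V/def2-TZVP//B3LYP-D3(BJ)/ma-def2-SVP (with p functions on hydrogen) in a conductor-like polarizable continuum model of acetonitrile.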